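I begin with what the two paths share. There is one starting molecule, `[CH3:8]\[CH:5]=[CH:11]/[CH:7]=[CH:1]\[C:6](=[CH:10]\Cl)[Si](C)(C)C`, and one hydrogen on the move. C8 is a methyl carbon at one end of the chain, and it carries H8. Then come C5, C11, C7 and C1, with double bonds at C5-C11 and C7-C1. C1 is joined to C6, the carbon with the trimethylsilyl group. C6 has a double bond to C10, the carbon that bears chlorine. In both paths H8-C8 breaks. In both, C8-C5 rises to a double bond and C11-C7 rises to a double bond. In both, C5-C11 drops to a single bond and C7-C1 drops to a single bond.

Now the fork. I write the one-five hydrogen shift to ZZ-triene as drawn: `C[Si](C)(C)C(=C\Cl)/[CH:1]=[CH:7]\[CH:11]=[CH:5]/[CH3:8]>>C[Si](C)(C)/C(=C\Cl)[CH2:1]/[CH:7]=[CH:11]\[CH:5]=[CH2:8]`. H8 lands on C1, the fifth carbon counted from C8, and H8-C1 forms. The product is `C=C/C=C\C/C(=C/Cl)[Si](C)(C)C`. The other branch is the one-seven hydrogen shift to EZ-triene: `C[Si](C)(C)[C:6](/[CH:1]=[CH:7]\[CH:11]=[CH:5]/[CH3:8])=[CH:10]\Cl>>C[Si](C)(C)/[C:6](=[CH:1]/[CH:7]=[CH:11]\[CH:5]=[CH2:8])[CH2:10]Cl`. H8 lands on C10, the seventh carbon counted from C8, and H8-C10 forms. C1-C6 rises to a double bond and C6-C10 drops to a single bond. The product is `C=C/C=C\C=C(/CCl)[Si](C)(C)C`.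

Three questions stand open. How far has the hydrogen come at each transition state? How high is each barrier from the shared starting molecule? What separates the two saddle points?

I need a measure of bond change, and I fix it now: by bond order is meant the Wiberg bond order in the IAO basis, at B3LYP-D3(BJ)/def2-SVP. I fix the energies too: what follows is electronic energy at ωB97M-V/def2-TZVP on geometries from B3LYP-D3(BJ)/def2-SVP in the gas phase wherever nothing else is named, with each barrier counted from the reactant at its lowest located minimum.

I take the ZZ-triene branch and look at the bond that forms. H8-C1 has covered 48% of the way to its product bond order at the transition state of the one-five hydrogen shift to ZZ-triene path. Now the bond that breaks, set against it. H8-C8 and H8-C1 are about equally far along at the transition state of the one-five hydrogen shift to ZZ-triene path. For this saddle point the calculation comes to a barrier on the one-five hydrogen shift to ZZ-triene path of 38.2 kcal/mol in electronic energy above the reactant at its lowest located minimum at B3LYP-D3(BJ)/def2-SVP in the gas phase.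

I move to the EZ-triene branch and put the same question to H8-C10. H8-C10 has covered 49% of the way to its product bond order at the transition state of the one-seven hydrogen shift to EZ-triene path. And H8-C8 on this branch? H8-C8 and H8-C10 are about equally far along at the transition state of the one-seven hydrogen shift to EZ-triene path. Here I record a barrier on the one-seven hydrogen shift to EZ-triene path of 21.1 kcal/mol in electronic energy above the reactant at its lowest located minimum at B3LYP-D3(BJ)/def2-SVP in the gas phase.

Now I set the two paths side by side. Going from the one-five hydrogen shift to ZZ-triene path to the one-seven hydrogen shift to EZ-triene path lowers the barrier in electronic energy above the reactant at its lowest located minimum at ωB97M-V/def2-TZVP//B3LYP-D3(BJ)/def2-SVP in the gas phase by 12.6 kcal/mol, from 41.0 kcal/mol to 28.4 kcal/mol. My verdict on the fork: the one-seven hydrogen shift to EZ-triene path is favoured over the one-five hydrogen shift to ZZ-triene path, of the paths computed.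

What separates the saddle points? I check the bond changes at each one. The two paths are about the same in the mean share of their change in bond order that the two forming and breaking bonds have made, the share of its change in bond order that H8-C8 has made and the synchronicity, all at the transition state. Where does each saddle point stand on its path? The transition state is central in both paths.

One contrast I can read off the drawn products. The one-five product keeps chlorine on an alkene carbon. The one-seven product has chlorine on a saturated carbon. I finish with the energy between the two sides of each reaction. The reaction energy in electronic energy between the separate, relaxed molecules of the two sides at ωB97M-V/def2-TZVP//B3LYP-D3(BJ)/def2-SVP in the gas phase on the one-five hydrogen shift to ZZ-triene path, 2.8 kcal/mol, is higher than that on the one-seven hydrogen shift to EZ-triene path, 0.3 kcal/mol.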